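Exam question: follow the step `C1CC1[N+:5](=[CH2:9])[O-:7].COC[N:1]=[CH2:4]>>COC[N:1]1[O:7][N:5](C2CC2)[CH2:9][CH2:4]1` bond by bond from its reactants to its ring, and state where the transition state lies and in which order the bonds change.

Answer. Start with the drawn structures. In `C1CC1[N+:5](=[CH2:9])[O-:7]` the nitrogen N5 carries a formal positive charge and has three neighbours: a cyclopropyl ring, the oxygen O7 with its formal negative charge, and the methylene carbon C9, joined to N5 by a double bond. In `COC[N:1]=[CH2:4]` the nitrogen N1 carries a methoxymethyl group and is joined by a double bond to the methylene carbon C4. C9 and C4 both bear hydrogens alone, and each of the two substituents stands on a nitrogen. The step drawn here, read from left to right, is a 1,3-dipolar cycloaddition of a nitrone to an imine. This way round is computed here as a rival to the other one; whether partners of these two kinds take it in an experiment is not said here.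

Comparing the two sides of the arrow, C9-C4 forms and O7-N1 forms. C9-N5 drops to a single bond, and C4-N1 drops to a single bond. The product `COC[N:1]1[CH2:4][CH2:9][N:5](C2CC2)[O:7]1` holds a five-membered ring. In it O7 stands between N1 and N5, C9 is bonded to N5, and C4 is bonded to N1. The cyclopropyl ring remains on N5 and the methoxymethyl group remains on N1. The drawing names these bonds; it leaves open the height of the path and the timing of the changes, and for these we turn to the calculation.

The bond orders are of Wiberg's kind, in the IAO basis and the charges are IAO charges. What follows is electronic energy at B3LYP-D3(BJ)/def2-SVP in the gas phase wherever nothing else is named, with each barrier counted from the complex of the two partners. The transition state treated here is endo, with the methoxymethyl group on N1 pointing to the side of the dipole's middle atom, N5.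

Where does the transition state lie on the path? The transition state lies at 50% of the stretch of the path in which the bonds change. The atoms to watch there are C9 and C4 on one side, O7 and N1 on the other. 50% into the stretch of the path in which the bonds change, the electronic energy at B3LYP-D3(BJ)/def2-SVP in the gas phase stands at 24.4 kcal/mol above the complex of the two partners; C9-C4 is 1.87 Å long (bond order 0.58), O7-N1 is 2.28 Å long (0.29). This step has a barrier in electronic energy above the complex of the two partners at B3LYP-D3(BJ)/def2-SVP in the gas phase that comes to 24.4 kcal/mol. Beside it stands a barrier in electronic energy above the complex of the two partners at ωB97M-V/def2-TZVP//B3LYP-D3(BJ)/def2-SVP in the gas phase that comes to 29.3 kcal/mol.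

How far have the two forming bonds come at this point, measured by bond order? The two forming bonds have made 46% of their change in bond order at the transition state, on average: by that measure (under 40% early, over 60% late) it is central; where it lies on the way, in per cent of the stretch, is another measure. Which of them has come further? At the transition state, C9-C4 is further along than O7-N1. Do C9-C4 and O7-N1 change together or one after the other? Along the path O7-N1 lags behind C9-C4. C9-C4 is half changed at 46% of the stretch of the path in which the bonds change, and O7-N1 is half changed at 67% of that stretch. The path has a single stage.

Now C9-C4 and O7-N1 are the bonds to look at. 99% into the stretch of the path in which the bonds change, the electronic energy at B3LYP-D3(BJ)/def2-SVP in the gas phase stands at 13.5 kcal/mol above the complex of the two partners; C9-C4 is 1.56 Å long (bond order 0.96), O7-N1 is 1.61 Å long (0.81). At 99% of that stretch the path is not yet at its end: the energy there lies 2.9 kcal/mol above the minimum at the product end of the path. For the whole step, the calculation finds a reaction energy in electronic energy between the minima at the two ends of the path at B3LYP-D3(BJ)/def2-SVP in the gas phase that comes to 10.6 kcal/mol.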